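Seeing `CCC(=O)[N-:9][N+:3](C)=[CH2:1].c1cc([C:5]#[CH:8])co1>>CCC(=O)[N:9]1[N:3](C)[CH2:1][CH:8]=[C:5]1c1ccoc1`, the forecaster thought at once of the ends that would have to meet. The step drawn here, read from left to right, is a 1,3-dipolar cycloaddition of an azomethine imine to an alkyne. Partner A is `[CH2:1]=[N+:3](C)[N-:9]C(=O)CC`, which bears C1, N3 and N9, and partner B is `[CH:8]#[C:5]c1ccoc1`, which bears C5 and C8.

What do the structures themselves show? In partner A, N3 carries a positive charge, a methyl group and the methylene end C1, while N9 carries a negative charge and a propanoyl group. In partner B, C8 is the terminal carbon of the alkyne and C5 carries the furan ring. C1-C8 and N9-C5 are the two new bonds, C1-N3 drops to a single bond, and C5-C8 drops from a triple to a double bond. The product has a five-membered ring.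

Which end of the alkyne should meet the methylene end? The forecaster reasoned that the furan ring would stabilise positive character at C5. It concluded that C8 should be the more nucleophilic end of the alkyne and that it should pair with the electrophilic carbon C1.

How long should the two new bonds be at the transition state? The forecaster judged the pairing of C8 with C1 to be the best donor-acceptor match. It expected C1-C8 to be considerably more advanced than N9-C5. It reasoned that N9-C5 should suffer from the substituted carbon C5 and from the weakened nucleophilicity of the acylated nitrogen. N9-C5 should therefore be clearly the longer of the two.

What barrier should that cost? The forecaster argued that the acyl group should stabilise the dipole and raise the barrier. It judged the alkyne to be a moderate dipolarophile. It assumed that the complex of the two partners would already pay some of the cost of approach.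

What should the transition state look like? The forecaster pictured the alkyne as slightly bent and the dipole as partly pyramidalised. It expected a moderate release of energy from forming a new ring out of an alkyne. It concluded that the transition state should be central.

What does the calculation make of the route? The optimised saddle point has a single imaginary frequency of 342i cm-1, and the path runs in one stage.

Where do the new bonds stand in that structure? The calculation places C1-C8 at 2.14 Å at the transition state, against C1-C8 at 1.51 Å at the product end of the path. The blind forecast of 2.15 Å for C1-C8 at the transition state turned out 0.01 Å too long, which counts as a hit. For the other new bond the optimised structure has N9-C5 at 2.59 Å, against N9-C5 at 1.42 Å at the product end of the path. The blind forecast of 2.45 Å for N9-C5 at the transition state turned out 0.14 Å too short, which counts as a hit.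

How high is the climb? Energies are given in electronic energy at ωB97M-V/def2-TZVP//B3LYP-D3(BJ)/def2-SVP in the gas phase and a barrier is counted from the complex of the two partners, unless something else is named. Across the path the calculation gives a -57.5 kcal/mol reaction energy between the minima at the two ends of the path, in electronic energy at ωB97M-V/def2-TZVP//B3LYP-D3(BJ)/def2-SVP in the gas phase. Reaching the saddle point asks each partner to change shape, and the electronic distortion energy of partner B at B3LYP-D3(BJ)/def2-SVP in the gas phase, 7.8 kcal/mol, is smaller than that of partner A, 13.0 kcal/mol. The 13.0 kcal/mol of electronic energy to distort partner A, the 7.8 kcal/mol of electronic energy to distort partner B and the electronic interaction energy of -13.9 kcal/mol between them add up to the barrier of 6.9 kcal/mol in electronic energy above the separated molecules at B3LYP-D3(BJ)/def2-SVP in the gas phase. The climb from the complex comes out as a barrier of 13.6 kcal/mol above the complex of the two partners, in electronic energy at ωB97M-V/def2-TZVP//B3LYP-D3(BJ)/def2-SVP in the gas phase. The blind forecast of 15.0 kcal/mol for the barrier in electronic energy above the complex of the two partners at ωB97M-V/def2-TZVP//B3LYP-D3(BJ)/def2-SVP in the gas phase turned out 1.4 kcal/mol too high, which counts as a hit.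

How far have the bonds come at the saddle point? By bond order is meant the Wiberg bond order in the IAO basis, by charge the IAO charge, at B3LYP-D3(BJ)/def2-SVP. The structure has C1-C8 with a bond order of 0.35 at the transition state and N9-C5 with a bond order of 0.15. C1-C8 has made 34% of its change in bond order, and N9-C5 has made 14% of its change in bond order. The two forming bonds have made 24% of their change in bond order on average. The blind forecast that the transition state would be central does not hold: the transition state is early.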